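The forecaster's first thought started from one drawing: `N#CC/[CH:2]=[S+:7]/[O-:8].C[C:1]#[C:6]c1ccoc1>>C[C:1]1=[C:6](c2ccoc2)[C@@H:2](CC#N)[S:7][O:8]1`. As drawn, from left to right, this step is a 1,3-dipolar cycloaddition of a sulfine (a thiocarbonyl oxide) to an alkyne. Partner A is `N#CC/[CH:2]=[S+:7]/[O-:8]`, which bears C2, S7 and O8, and partner B is `C[C:1]#[C:6]c1ccoc1`, which bears C1 and C6.

What can be read off the drawing before anything is computed? C2 carries the cyanomethyl group and a double bond to S7, and S7 carries O8. In partner B a triple bond joins C1 and C6. C1 carries a methyl group, and C6 carries a furan ring. In the product C2-C6 and O8-C1 close a ring of five atoms: C1, C6, C2, S7 and O8. C2-S7 drops to a single bond, and C6-C1 is drawn as a double bond. Three things still have to be known: how long the two new contacts are at the saddle point, where that saddle point sits on the path, and how high it lies.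

The forecaster judged the internal alkyne a poor partner because it lacks strong activation. The forecaster thought sulfines moderate dipoles. From those two judgements the forecaster inferred a definite figure for the barrier. The forecaster expected both forming bonds to be long at the saddle point. It assumed that the triple bond would be only partly rehybridized there. The forecaster concluded that the transition state would be central. Such a transition state would sit roughly midway between reactants and product.

Each of those claims needs a number, and the place to begin is the saddle point itself. Is it a true saddle point, with one motion leading downhill on both sides? The calculation locates a structure with a single imaginary frequency of 426i cm-1. Which of the two contacts carries that motion? C2-C6 makes up 50% of the stretching of the two forming bonds in the imaginary mode, and O8-C1 makes up 50% of the stretching of the two forming bonds in the imaginary mode. How many stages does the path have? The path runs in one stage, and along the path C2-C6 and O8-C1 change together.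

Now the distances, beginning with the carbon-carbon contact. The optimised saddle point has a C2-C6 distance of 2.28 Å at the transition state. The forecast of 2.25 Å for C2-C6 is 0.03 Å shorter than the calculated value and counts as a hit. What of the contact between the oxygen and the methyl-bearing carbon? Here the structure shows an O8-C1 distance of 2.09 Å. The forecast of 2.35 Å for O8-C1 is 0.26 Å longer than the calculated value. A distance means little until it is set beside its finished bond, so the next thing to fetch is the other end of the path. There the calculation has a C2-C6 distance of 1.52 Å at the product end of the path and an O8-C1 distance of 1.36 Å.

Distances are one measure of a bond, and a second measure needs its convention. The charges are IAO charges and the bond orders are of Wiberg's kind, in the IAO basis, at B3LYP-D3(BJ)/def2-SVP. At the saddle point the new contacts stand at a C2-C6 bond order of 0.31 at the transition state and an O8-C1 bond order of 0.31. The bonds already present in the partners stand at a C2-S7 bond order of 1.35, a C6-C1 bond order of 2.36 and an S7-O8 bond order of 1.14. How far has each new bond come? C2-C6 has covered 31% of the way to its product bond order, and O8-C1 has covered 29% of the way to its product bond order. On average the two forming bonds stand at 30% of their change in bond order. Where, then, does the saddle point sit? The blind forecast that the transition state would be central does not hold: the transition state is early.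

Does charge pass between the partners on the way there? Partner B has given up 0.07 e of charge at the transition state, and partner A has taken up 0.07 e of charge at the transition state. Atom by atom, the carbon end of partner A runs from C2 with a charge of -0.39 e at the reactant end of the path to C2 with a charge of -0.28 e at the transition state. Its oxygen end runs from O8 with a charge of -0.78 e at the reactant end of the path to O8 with a charge of -0.69 e at the transition state. On partner B the furan-bearing carbon runs from C6 with a charge of -0.09 e at the reactant end of the path to C6 with a charge of -0.11 e at the transition state. The methyl-bearing carbon runs from C1 with a charge of -0.01 e at the reactant end of the path to C1 with a charge of 0.08 e at the transition state.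

The last question concerns energy, and any answer to it depends on a stated convention. The level is M06-2X/def2-TZVP//B3LYP-D3(BJ)/def2-SVP in the gas phase and the energies are given in electronic energy, unless something else is named; a barrier is counted from the complex of the two partners. Which pair of frontier orbitals faces each other across the narrower gap? Partner B offers the HOMO of partner B at -6.1 eV at B3LYP-D3(BJ)/def2-SVP, and partner A offers the LUMO of partner A at -2.7 eV at B3LYP-D3(BJ)/def2-SVP. The opposite pairing has the HOMO of partner A at -7.5 eV at B3LYP-D3(BJ)/def2-SVP and the LUMO of partner B at -0.3 eV at B3LYP-D3(BJ)/def2-SVP. The gap from the HOMO of partner B to the LUMO of partner A at B3LYP-D3(BJ)/def2-SVP, 3.3 eV, is smaller than the gap from the HOMO of partner A to the LUMO of partner B at B3LYP-D3(BJ)/def2-SVP, 7.2 eV. What does the whole step come to? The calculation assigns it a reaction energy in electronic energy between the minima at the two ends of the path at M06-2X/def2-TZVP//B3LYP-D3(BJ)/def2-SVP in the gas phase that comes to -47.4 kcal/mol.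

And how high is the climb to the saddle point? Keeping the structures of the saddle point and of the minima on both sides as B3LYP-D3(BJ)/def2-SVP gave them, the barrier in electronic energy above the complex of the two partners in the gas phase is 20.3 kcal/mol at B3LYP-D3(BJ)/def2-SVP, 21.4 kcal/mol at B3LYP/6-31G(d), 24.8 kcal/mol at B3LYP-D3(BJ)/def2-TZVP, 23.9 kcal/mol at ωB97X-D/def2-SVP and 27.9 kcal/mol at M06-2X/def2-TZVP. The blind forecast of 21.0 kcal/mol for the barrier in electronic energy above the complex of the two partners at M06-2X/def2-TZVP//B3LYP-D3(BJ)/def2-SVP in the gas phase lies 6.9 kcal/mol under the calculated value.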